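Student: Where along its path does the saddle point of this step lie, and how does that stand among the other steps of its class?

Tutor: Let us take it patiently, and start with the groups on and next to the reacting atoms, which can be read straight off the drawing: `CN1[CH2:7][CH:5]=[C:9](C(F)F)[CH2:3]1>>Cn1[cH:7][cH:5][c:9](C(F)F)[cH:3]1.[H][H]`. Walk round the ring of the reactant, `CN1[CH2:7][CH:5]=[C:9](C(F)F)[CH2:3]1`, starting at the nitrogen. That nitrogen carries a methyl group, and it is bonded to C7 on one side and to C3 on the other. C7 is a methylene carbon, and one of its two hydrogens is H7. C3 is also a methylene carbon, and one of its two hydrogens is H3. So each carbon that gives up a hydrogen sits directly on the nitrogen with its methyl group. C7 is bonded to C5, which carries one hydrogen. C5 is joined by the drawn double bond to C9. C9 bears no hydrogen; it carries the difluoromethyl group, and it is bonded to C3. The difluoromethyl group therefore stands on a reacting atom and right next to C3, one of the two carbons that lose a hydrogen.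

As drawn, from left to right, this step is a loss of dihydrogen from a five-membered ring (a 1,4-elimination across the ring).

Now look at the other side of the arrow, which holds two molecules. One is `Cn1[cH:7][cH:5][c:9](C(F)F)[cH:3]1`, the ring product, which keeps all five ring atoms, the methyl group on the nitrogen and the difluoromethyl group on C9. The other is `[H][H]`, dihydrogen, made of H7 and H3.

Here is the account of the bonds. One bond forms, H7-H3, and it joins the two hydrogens that started on separate carbons. Two bonds break: H7-C7 and C3-H3. Three ring bonds change their order. C7-C5 rises to a double bond. C9-C3 rises to a double bond. C5-C9 drops to a single bond. In the ring product, C7, C5 and C3 each carry one hydrogen, and no methylene carbon remains in the ring.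

At B3LYP-D3(BJ)/def2-SVP in the gas phase: electronic energies, counted from the minimum at the reactant end of the path; a bond's progress is the share made of its change in Wiberg bond order between the path's two ends. 46.0 kcal/mol up to the saddle point, +2.1 kcal/mol from end to end of the path. The saddle point has H7-H3 at 1.11 Å (bond order 0.40), H7-C7 at 1.51 Å (bond order 0.47) and C3-H3 at 1.49 Å (bond order 0.49). 45%: so far, on the mean, the three forming and breaking bonds have come at the saddle point; over 128 steps of the class, computed alike, the median is 47%, and the middle eight tenths run from 45% to 55%: this step lies at the lower edge of that span, within a point of its end. Of these steps the half with a reaction energy of +10.1 kcal/mol or under has its saddle points at a median of 45%, the other half at 48%: in this class the bonds have come less far at the saddle points of the less uphill steps; this step is of the less uphill half. Its class beside two others computed alike, in the order of their median reaction energies; each gives that median and the median of how far the bonds have come at the saddle points: an allylboration of an aldehyde, 67 steps: -36.4 kcal/mol, 38%; a Wolff rearrangement, 90 steps: -23.2 kcal/mol, 40%; this step's class, 128 steps: +10.1 kcal/mol, 47%. Within 8 points of the median of this step's class: there lie eight of ten or more of its steps, and so much a next step of the class has to allow for; less far the less uphill that next step is. At the more reliable ωB97M-V/def2-TZVP the median reaction energy for the Wolff rearrangement would be about -33 kcal/mol in place of -23.2 kcal/mol.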